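`c1ccc([C:9]#[N+:3][N-:5][C:7](c2cccnc2)=[CH2:2])cc1>>c1ccc([C:9]2=[N:3][N:5]=[C:7](c3cccnc3)[CH2:2]2)cc1`

`c1ccc([C:9]#[N+:3][N-:5][C:7](C2OCCO2)=[CH2:2])cc1>>c1ccc([C:9]2=[N:3][N:5]=[C:7](C3OCCO3)[CH2:2]2)cc1`

The pair shown is made of two reactions of a single class: from left to right as drawn, a 1,5-electrocyclisation of an N-vinyl nitrile imine each time.

In the 3-pyridyl member and the 1,3-dioxolan-2-yl member alike, the left-hand side is an open chain: a phenyl group on C9, a triple bond from C9 to N3, single bonds from N3 to N5 and from N5 to C7, and a double bond from C7 to the terminal methylene carbon C2. N3 carries a formal positive charge and N5 a formal negative charge. The right-hand side of each reaction is a five-membered ring of C9, N3, N5, C7 and C2, with no formal charge on any atom. The ring closes through C9-C2, the one new bond, which joins C9 to the methylene carbon. No bond is gone outright. C9-N3 is triple on the left-hand side and double on the right-hand side, N5-C7 rises to a double bond, and C7-C2 drops to a single bond. The one group that differs between the members is the substituent on C7: in the 3-pyridyl member a pyridine ring bound through a ring carbon, in the 1,3-dioxolan-2-yl member a saturated five-membered ring bound through the carbon between its two oxygen atoms. On the left-hand side this group stands on C7, the atom that links N5 to the double bond. On the right-hand side it stands on the same atom, a ring member between N5 and C2. The group therefore sits on an atom whose bonds change, and that atom is the direct neighbour of C2, one end of the new bond.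

The same structures, those optimised at B3LYP-D3(BJ)/def2-SVP, are used at both levels; reaction energies are ranked with their signs, the more negative being the lower, and not ranked at 1.0 kcal/mol or less apart; gas phase and electronic energy are common to the four reaction energies; a reaction energy is, for both members, the difference between the reactant and the product, each at its lowest located minimum, left-hand side subtracted from right-hand side. At M06-2X/def2-TZVP the reaction energy of the 3-pyridyl member is -46.2 kcal/mol and that of the 1,3-dioxolan-2-yl member -43.9 kcal/mol: the 3-pyridyl member is lower in reaction energy by 2.3 kcal/mol. The 3-pyridyl member has a reaction energy of -52.4 kcal/mol at ωB97M-V/def2-TZVP, the 1,3-dioxolan-2-yl member one of -50.3 kcal/mol: the 3-pyridyl member is lower in reaction energy by 2.1 kcal/mol. The difference, the 1,3-dioxolan-2-yl member's reaction energy less the 3-pyridyl member's, is itself a reaction energy: that of a formal exchange, the 1,3-dioxolan-2-yl member's reaction run forwards and the 3-pyridyl member's run backwards. Putting ωB97M-V/def2-TZVP in place of M06-2X/def2-TZVP shifts the 3-pyridyl member's reaction energy by -6.2 kcal/mol and the 1,3-dioxolan-2-yl member's by -6.4 kcal/mol; with its sign, the difference is +2.3 kcal/mol before and +2.1 kcal/mol after the change, 0.2 kcal/mol apart. In this class, where 86 pairs of 59 reactions are counted, the median shift of a reaction energy is 6.3 kcal/mol in size, the median change of a difference 0.3 kcal/mol; eight in ten differences change by 0.6 kcal/mol or less; for the 52 pairs that can be ranked at M06-2X/def2-TZVP, the ranking at ωB97M-V/def2-TZVP is the same in 43, reversed in none and too close to call in 9; this pair is part of that count. In the case of one more pair from this class, no correction is applied: the difference at M06-2X/def2-TZVP is taken over at ωB97M-V/def2-TZVP, and eight times out of ten that misses by 0.6 kcal/mol or less; the lower member stays the lower in 43 of 52 pairs that can be ranked; the 0.3 kcal/mol of a difference compares with 6.3 kcal/mol for a reaction energy on its own: at least double; the counts compare one setting with the other and give no verdict on either level. This pair: a change of 0.2 kcal/mol in the difference, within the 0.6 kcal/mol that covers eight pairs in ten; the ranking is the same both times: the 3-pyridyl member lies lower at M06-2X/def2-TZVP and at ωB97M-V/def2-TZVP.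

How often such an estimate holds was counted on some computed cases of the class; for further cases it may hold less often.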